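The starting material is drawn as a five-membered ring holding a carbanion next to a positively charged oxygen, with a methyl and a cyano group on the ring carbon beside nitrogen. The product is a ring of the same size with the cyano group on the carbon next to oxygen.

`C[C-:2]1C[C@:6](C)([C:5]#N)[N:1]=[O+:7]1>>C[C:2]1([C:5]#N)C[C:6](C)=[N:1][O:7]1`

The cyano group crosses the ring: C2-C5 forms and C6-C5 breaks.

In e, and in the order reactant end of the path, transition state, product end, the labelled atoms bear these IAO charges, at B3LYP-D3(BJ)/def2-SVP: C2 0.22, 0.26, 0.19; C5 0.10, -0.06, 0.11; C6 0.11, 0.17, 0.13; N1 -0.31, -0.18, -0.08; O7 -0.04, -0.10, -0.27.

C5 is the carbon of the cyano group, the atom that travels between the two ring carbons, and C5 is more negative at the transition state than at either end of the path: by 0.16 e than at the reactant end, by 0.17 e than at the product end. N1 is the ring nitrogen, bonded to the oxygen O7 on one side and to the carbon C6 on the other; among the labelled atoms N1 has become more positive by 0.13 e on the way to the transition state, more than any other.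

Bond by bond, the Wiberg order (IAO basis, at B3LYP-D3(BJ)/def2-SVP) at the reactant end of the path, the transition state, the product end: C2-C5 0.01, 0.33, 1.00; C6-C5 0.98, 0.57, 0.00; C2-O7 1.40, 1.25, 0.90; C6-N1 1.00, 1.32, 1.83.

For the cyano carbon's old link C6-C5 and its new link C2-C5, at the transition state the bonds that form or break have gone through about the same share of their change in bond order: 32% to 42%. The synchronicity at the transition state is 0.86: it is counted only over the bonds that form or break (C2-C5 and C6-C5), not over those that only change their order, and 1 would mean that all of them have gone through the same share of their change in bond order.

Added up over the changing bonds that end at one atom, the Wiberg orders at the reactant end of the path, at the transition state and at the product end come to: C5 (C2-C5 and C6-C5): 0.99, 0.90, 1.00, at the transition state neither lowest nor highest by as much as 0.10. Lowest at the transition state, by 0.10 or more against both ends, in 95, neither lowest nor highest by that much in 5, highest in 0: that is how the sum of the orders of an atom's changing bonds stands in every 100 labelled atoms, in the steps computed for this set as this one was, that have two or more such bonds and are more negative at the transition state than at either end of the path; C5 is among the 5 in which it is neither.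

For the passage of the cyano group from one ring carbon to the other, the calculation gives a barrier of 16.4 kcal/mol in electronic energy above the minimum at the reactant end of the path at ωB97M-V/def2-TZVP//B3LYP-D3(BJ)/def2-SVP in the gas phase.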